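`CO[C:7]([O:5][C@H:6](c1ccccn1)[CH:2]=[CH2:4])=[CH2:8]`

Both reactions share one frame: a carbon, C7, carries a methoxy group and a methylene end, C8, and is tied through O5 to C6, which also carries a vinyl group made of C2 and C4. The 2-pyridyl member runs as `CO[C:7]([O:5][C@H:6](c1ccccn1)[CH:2]=[CH2:4])=[CH2:8]>>CO[C:7](=[O:5])[CH2:8][CH2:4]/[CH:2]=[CH:6]\c1ccccn1`, and the cyclopropyl member runs as `CO[C:7]([O:5][C@@H:6](C1CC1)[CH:2]=[CH2:4])=[CH2:8]>>CO[C:7](=[O:5])[CH2:8][CH2:4]/[CH:2]=[CH:6]\C1CC1`. In each, C8-C4 forms and O5-C6 breaks in the same step. C7-O5 rises to a double bond and C6-C2 rises to a double bond, while C8-C7 drops to a single bond and C2-C4 drops to a single bond.

One thing differs: the group on C6. In one molecule it is a six-membered ring with a nitrogen beside the carbon of attachment, and in the other a three-membered ring of carbon. The methoxy group, the vinyl group and the link through O5 are common to both. The varied group sits directly on an atom that loses a bond. What does swapping it do to the barrier? And what do the two transition states look like?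

For the energies, here the level is ωB97M-V/def2-TZVP//B3LYP-D3(BJ)/def2-SVP in the gas phase, energies are told in electronic energy and a barrier is measured from the reactant at its lowest located minimum, save where something else is named. The members are compared by their boat transition states, and the chair ones are left out. Between the two members, the barrier in electronic energy above the reactant at its lowest located minimum at ωB97M-V/def2-TZVP//B3LYP-D3(BJ)/def2-SVP in the gas phase of the cyclopropyl member lies 1.1 kcal/mol below that of the 2-pyridyl member.

Now the bonds, and for these the bond orders are of Wiberg's kind, in the IAO basis, at B3LYP-D3(BJ)/def2-SVP. The varied group stands on C6. The bond to ask about next is O5-C6, and then C8-C4: how far has each come? The two members are about the same in the mean share of their change in bond order that the two forming and breaking bonds have made, the share of its change in bond order that C8-C4 has made and the share of its change in bond order that O5-C6 has made, all at the transition state. Which of the two has moved further within each member? O5-C6 is further along than C8-C4 at the transition state of the 2-pyridyl member, and at the transition state of the cyclopropyl member, O5-C6 is further along than C8-C4. Where on the path does the saddle point sit? The transition state is early in both members.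

How evenly do the bonds change? The calculation has a synchronicity of 0.50 at the transition state of the 2-pyridyl member, beside a synchronicity of 0.55 at the transition state of the cyclopropyl member.

Where does the step end? The reaction energy in electronic energy between the reactant and the product, each at its lowest located minimum at ωB97M-V/def2-TZVP//B3LYP-D3(BJ)/def2-SVP in the gas phase for the 2-pyridyl member, -36.5 kcal/mol, and that for the cyclopropyl member, -36.5 kcal/mol, are about the same. A final look at the two barriers: the barrier in electronic energy above the reactant at its lowest located minimum at B3LYP-D3(BJ)/def2-SVP in the gas phase for the 2-pyridyl member, 20.8 kcal/mol, and that for the cyclopropyl member, 21.4 kcal/mol, are about the same.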